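The bonds to be made and broken are read off the labels of the reaction `CC[N+:4](=[CH2:7])[O-:6].C/[CH:8]=[N:3]/C>>CC[N:4]1[CH2:7][N:3](C)[C@H:8](C)[O:6]1`. As drawn, from left to right, this step is a 1,3-dipolar cycloaddition of a nitrone to an imine. The nitrone is `CC[N+:4](=[CH2:7])[O-:6]`: its methylene end C7 is double-bonded to N4, and N4, with the formal positive charge, also carries the ethyl group and O6, with the formal negative charge. The imine is `C/[CH:8]=[N:3]/C`: C8 carries a methyl group and one hydrogen and is double-bonded to N3, which carries a further methyl group. Two bonds form: C7-N3 between the methylene end and the imine nitrogen, O6-C8 between the oxygen and the imine carbon. Each of C7-N4 and N3-C8 drops to a single bond. The formal charges on N4 and O6 are gone in the product `CC[N:4]1[CH2:7][N:3](C)[C@H:8](C)[O:6]1`, a five-membered ring of N4, C7, N3, C8 and O6 in which C8 is a stereocentre. As its zero a barrier has the separated molecules; no structure was relaxed in a solvent model: each such model acts on the gas-phase geometries as they are; the level is B3LYP-D3(BJ)/def2-SVP throughout, and the kind of energy is electronic. This step's barrier stands at 6.2 kcal/mol in the gas phase and at 7.9 kcal/mol in a conductor-like polarizable continuum model of toluene: the change of medium shifts the barrier by +1.7 kcal/mol. Across the 63 steps counted in this class, the median of the shifts is +1.9 kcal/mol, and +1.2 kcal/mol to +2.5 kcal/mol is the span of eight in ten; this step belongs to those counted and lies within that span. Turning to a further step of this class, the barrier in the gas phase plus 1.9 kcal/mol serves as the estimate of the one in the conductor-like model of toluene; the margin that goes with the estimate is 0.7 kcal/mol, the span's greatest distance from the median; what the margin covers is the shift's spread among the counted steps, not a model's error. With this step's own numbers the rule reads 6.2 kcal/mol plus 1.9 kcal/mol, or 8.1 kcal/mol; computed in the conductor-like model of toluene, the barrier is 7.9 kcal/mol; the two lie 0.2 kcal/mol apart, inside the margin; had nothing been added, 1.7 kcal/mol would lie between the two.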